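What is the barrier of the step `[OH:2][CH3:1].[H]/N=N\[C:6](C)=[N:4]\[H]>>[O:2]=[CH2:1].[H]/N=N\[CH:6](C)[NH2:4]` at each of two kinds of calculation, where does the difference between them stand among steps of the same class, and what allowance does it give for a next step of that class?

In methanol, `[CH3:1][OH:2]`, the hydroxyl oxygen O2 with its hydrogen H2 sits on C1, which also carries H1 and two further hydrogens; in `[H]/N=N\[C:6](C)=[N:4]\[H]`, C6 bears a methyl group and a diazenyl group and is double-bonded to N4, which carries one hydrogen. The class of this step gathers steps that start from two molecules, drawn from a public data set and recomputed alike, in each of which, as here, a carbon-hydrogen bond forms, a hydrogen-nitrogen bond forms, a carbon-hydrogen bond breaks, a hydrogen-oxygen bond breaks, a carbon-oxygen single bond becomes a double bond and a carbon-nitrogen double bond becomes a single bond. The sorting looks at the changing bonds and at which of them share an atom, at nothing beyond in the molecules; the members hold up to 8 non-hydrogen atoms.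

Methanol gives up two hydrogens in this step. H1 passes from C1 to C6: C1-H1 breaks and H1-C6 forms. H2 passes from O2 to N4: O2-H2 breaks and H2-N4 forms. C1-O2 rises to a double bond, and C6-N4 drops to a single bond. At the saddle point the reacting atoms C1, O2, H2, N4, C6 and H1 form a ring of six atoms. New on the product side are formaldehyde, `[CH2:1]=[O:2]`, whose C1 bears two hydrogens, and `[H]/N=N\[CH:6](C)[NH2:4]`, whose C6 now bears the former H1 and whose N4 is an amino nitrogen with the former H2 beside its original hydrogen.

On geometries from B3LYP-D3(BJ)/def2-SVP throughout: electronic energies in the gas phase, with barriers from the separated molecules. 30.5 kcal/mol at M06-2X/def2-TZVP, 31.0 kcal/mol at ωB97M-V/def2-TZVP: this step's barrier moves by +0.5 kcal/mol between the two. For that change the class's median is 0.0 kcal/mol over 31 steps computed alike; eight of ten lie between -1.0 kcal/mol and +0.5 kcal/mol; this step lies at the upper edge of that span. In the median the class hardly moves, by 0.0 kcal/mol: what matters is the allowance; for a next step computed alike expect the barrier at ωB97M-V/def2-TZVP within 1.0 kcal/mol of its barrier at M06-2X/def2-TZVP plus the class's median: eight of ten or more of the counted steps lay inside. Taken as it is, this step's barrier at M06-2X/def2-TZVP misses the one at ωB97M-V/def2-TZVP by 0.5 kcal/mol; with the median added the sum reads 30.5 kcal/mol and misses by 0.5 kcal/mol: within the allowance. The 31 steps counted include this step.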